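In `[H]/N=[CH:1]\[NH:5][C:8](O)=[O:9]>>[H]/N=[CH:1]\[O:9]/[C:8](O)=[N:5]/[H]`, C1-O9 forms and N5-C1 breaks. A carbon-oxygen bond forms, a carbon-nitrogen bond breaks, a carbon-nitrogen single bond becomes a double bond and a carbon-oxygen double bond becomes a single bond: this step and the other members of its class, steps that start from one molecule, taken from two public data sets and computed anew, share this pattern of bonds. The class takes in which changing bonds share an atom and leaves out all else in a structure; in size the members go up to 10 non-hydrogen atoms.

The reactant is one open-chain, uncharged molecule: a carbamic acid whose nitrogen carries an imine carbon. C1 bears one hydrogen, a double bond to an imine nitrogen with a hydrogen of its own, and a single bond to N5. N5 bears one hydrogen and links C1 to C8. C8 is the acid carbon, with a hydroxyl group and the double bond to O9. O9 is bonded to C8 alone and carries no hydrogen. The labelled atoms make a chain running from C1 through N5 and C8 to O9, and the two ends of that chain are the atoms that have to bond to each other. N5-C8 rises to a double bond, and C8-O9 drops to a single bond. At the saddle point the reacting atoms C1, N5, C8 and O9 form a ring of four atoms. In the product O9 joins C1 to C8, and N5 is an imine nitrogen bonded to C8 and one hydrogen.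

Both barriers count from the minimum at the reactant end of the path, at B3LYP-D3(BJ)/def2-SVP in the gas phase, with geometries and harmonic frequencies of that level; in this class one molecule passes through the saddle point. The zero-point energy is the vibrational energy left at absolute zero; the saddle point's share less the starting point's is added to the electronic barrier. This step's barrier is 59.0 kcal/mol in electronic energy and 56.4 kcal/mol with zero-point energy: a correction of -2.6 kcal/mol. 111 steps of the class are counted: their median correction is -2.5 kcal/mol, and four of five run from -2.8 kcal/mol to -1.6 kcal/mol; this step's correction lies inside that range. An estimate for a further step of the class: its electronic barrier with 2.5 kcal/mol taken off, give or take 0.9 kcal/mol; at least four counted steps in five bear that out. Checked on this step itself: 56.5 kcal/mol from the rule, 56.4 kcal/mol from the calculation, a distance of 0.1 kcal/mol, inside the margin.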